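`C[C@H:6]1[C:9](Br)=[CH:5][CH2:7][S:1]1(=O)=O`

Start with the ring as drawn: five atoms, closed through S1, which carries two oxygens. C6 sits on S1 and carries a methyl group. Next to it, C9 carries the bromine and is double-bonded to C5, which has one hydrogen. C7 is a plain methylene that closes the ring back to S1.

The reaction as drawn: `C[C@H:6]1[C:9](Br)=[CH:5][CH2:7][S:1]1(=O)=O>>C/[CH:6]=[C:9](\Br)[CH:5]=[CH2:7].O=[S:1]=O`

The step drawn here, read from left to right, is a cheletropic loss of sulfur dioxide from a 3-sulfolene to a diene.

C6-S1 and C7-S1 break, C6-C9 and C5-C7 rise to double bonds, and C9-C5 drops to a single bond.

The forecaster pictured a single transition state with both carbon-sulfur bonds stretched. The forecaster reasoned that the methyl group on C6 would slightly weaken C6-S1, and that the bromine on C9 would have little effect on the transition state. The forecaster expected a barrier a little below that of the unsubstituted parent. The forecaster argued that the conjugated diene and the very strong sulfur dioxide molecule would compensate for the two lost carbon-sulfur bonds. It expected the conjugation gained in the bromine-substituted diene to tip the reaction slightly downhill.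

For the energies, what follows is electronic energy at ωB97M-V/def2-TZVP on geometries from B3LYP-D3(BJ)/def2-SVP in the gas phase wherever nothing else is named, with each barrier counted from the reactant at its lowest located minimum.

The calculation gives a barrier of 32.9 kcal/mol in electronic energy above the reactant at its lowest located minimum at ωB97M-V/def2-TZVP//B3LYP-D3(BJ)/def2-SVP in the gas phase.

For the height of the step, the blind forecast of 33.0 kcal/mol for the barrier in electronic energy above the reactant at its lowest located minimum at ωB97M-V/def2-TZVP//B3LYP-D3(BJ)/def2-SVP in the gas phase came out 0.1 kcal/mol too high, which counts as a hit.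

Next on the ladder comes a barrier of 30.8 kcal/mol in electronic energy with zero-point energy above the reactant at its lowest located minimum at ωB97M-V/def2-TZVP//B3LYP-D3(BJ)/def2-SVP in the gas phase.

The enthalpy of activation is the enthalpy of the saddle point minus that of the reactant, with zero-point and thermal terms included.

That rung stands at a barrier of 31.2 kcal/mol in enthalpy above the reactant at its lowest located minimum at ωB97M-V/def2-TZVP//B3LYP-D3(BJ)/def2-SVP in the gas phase.

The next two rungs are a barrier of 30.4 kcal/mol in free energy (harmonic, 1 atm) above the reactant at its lowest located minimum at ωB97M-V/def2-TZVP//B3LYP-D3(BJ)/def2-SVP in the gas phase and a barrier of 30.4 kcal/mol in free energy (harmonic, 1 M) above the reactant at its lowest located minimum at ωB97M-V/def2-TZVP//B3LYP-D3(BJ)/def2-SVP in the gas phase.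

The ladder ends with a barrier of 30.3 kcal/mol in free energy (low modes after Grimme, 1 atm) above the reactant at its lowest located minimum at ωB97M-V/def2-TZVP//B3LYP-D3(BJ)/def2-SVP in the gas phase and a barrier of 30.3 kcal/mol in free energy (low modes after Grimme, 1 M) above the reactant at its lowest located minimum at ωB97M-V/def2-TZVP//B3LYP-D3(BJ)/def2-SVP in the gas phase.

Now the same geometries with other methods.

The barrier in electronic energy above the reactant at its lowest located minimum in the gas phase, always with the saddle point and the minima on both sides as optimised at B3LYP-D3(BJ)/def2-SVP, comes to 19.4 kcal/mol at B3LYP-D3(BJ)/def2-SVP, 31.2 kcal/mol at PBE0-D3(BJ)/def2-TZVP, 28.0 kcal/mol at ωB97X-D/def2-SVP and 32.9 kcal/mol at ωB97M-V/def2-TZVP.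

Taken one at a time, in electronic energy in the gas phase, the change from B3LYP-D3(BJ)/def2-SVP to PBE0-D3(BJ)/def2-TZVP//B3LYP-D3(BJ)/def2-SVP raises the barrier, counted from the reactant at its lowest located minimum, by 11.8 kcal/mol.

In electronic energy in the gas phase, the change from B3LYP-D3(BJ)/def2-SVP to ωB97X-D/def2-SVP//B3LYP-D3(BJ)/def2-SVP raises the barrier, counted from the reactant at its lowest located minimum, by 8.6 kcal/mol.

Continuum solvent comes last: two solvents, two models each.

Going from the gas phase to a conductor-like polarizable continuum model of acetonitrile at B3LYP-D3(BJ)/def2-SVP, in electronic energy, moves the barrier, counted from the reactant at its lowest located minimum, by 0.8 kcal/mol, which counts as about the same, and going from the gas phase to the SMD (solvation model based on density) continuum model of acetonitrile at B3LYP-D3(BJ)/def2-SVP, in electronic energy, moves the barrier, counted from the reactant at its lowest located minimum, by 0.7 kcal/mol, which counts as about the same.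

Going from the gas phase to a conductor-like polarizable continuum model of toluene at B3LYP-D3(BJ)/def2-SVP, in electronic energy, moves the barrier, counted from the reactant at its lowest located minimum, by 0.5 kcal/mol, which counts as about the same, and going from the gas phase to the SMD (solvation model based on density) continuum model of toluene at B3LYP-D3(BJ)/def2-SVP, in electronic energy, moves the barrier, counted from the reactant at its lowest located minimum, by 0.4 kcal/mol, which counts as about the same.

That leaves where the step leads.

The calculation finds a reaction energy of 13.3 kcal/mol in electronic energy between the minima at the two ends of the path at ωB97M-V/def2-TZVP//B3LYP-D3(BJ)/def2-SVP in the gas phase.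

Beside it stands a reaction energy of 0.6 kcal/mol in electronic energy between the minima at the two ends of the path at B3LYP-D3(BJ)/def2-SVP in the gas phase.

The third figure is a reaction energy of 15.6 kcal/mol in electronic energy between the separate, relaxed molecules of the two sides at ωB97M-V/def2-TZVP//B3LYP-D3(BJ)/def2-SVP in the gas phase.

On the energy of the whole step, the blind forecast of -4.0 kcal/mol for the reaction energy in electronic energy between the separate, relaxed molecules of the two sides at ωB97M-V/def2-TZVP//B3LYP-D3(BJ)/def2-SVP in the gas phase came out 19.6 kcal/mol too low.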